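Which groups sit on the reacting atoms? In `C/[N+:3]([CH2-:6])=[CH:1]\C#N` C1 bears a cyano group and a hydrogen, C6 two hydrogens, and N3, the nitrogen joined to both, a methyl group. In `C/[CH:4]=[CH:8]/[N+](=O)[O-]` C4 bears a methyl group and a hydrogen, and C8 a nitro group and a hydrogen. Drawn from left to right, the two molecules give `C[N:3]1[CH2:6][C@@H:4](C)[C@H:8]([N+](=O)[O-])[C@H:1]1C#N`. As drawn, from left to right, this step is a 1,3-dipolar cycloaddition of an azomethine ylide to an alkene.

Where do the formal charges stand as drawn? N3 carries a positive charge and a double bond to C1, while C6 carries a negative charge and a single bond to N3. The nitro group on C8 has its own pair of charges, positive on its nitrogen and negative on one oxygen, and it has them on both sides of the arrow.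

How do the double bonds lie as drawn? Across the double bond of the ylide, the cyano group on C1 stands cis to the methyl group on N3. Across the double bond of the alkene, the methyl group on C4 stands trans to the nitro group on C8.

Which atoms join? C1, the carbon with the cyano group, meets C8, the carbon with the nitro group, and C1-C8 forms. C6, the methylene end, meets C4, the carbon with the methyl group, and C6-C4 forms as a new bond. Two bonds form in this step, and C8-C4 and N3-C1 each drop to a single bond.

What is new in the product? It holds a five-membered ring of one nitrogen and four carbons. C1, C8 and C4 are now stereocentres, each with one hydrogen and its one group, and neither N3 nor C6 bears a formal charge.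

The geometries come from B3LYP-D3(BJ)/def2-SVP; the barriers, electronic energies in the gas phase, count from the complex of the two partners. The barriers here count from the complex to which the two molecules first bind: at B3LYP-D3(BJ)/def2-SVP it lies 8.7 kcal/mol below them, and from them the barrier would read -6.9 kcal/mol, a negative number. Keep basis-set superposition in mind: with a double-zeta basis, partners that sit close use each other's basis functions, so the complex and the saddle point both come out a few kcal/mol too low relative to the separated molecules.

This step's barrier reads 1.8 kcal/mol at B3LYP-D3(BJ)/def2-SVP and 3.0 kcal/mol at B3LYP-D3(BJ)/def2-TZVP, a move by +1.2 kcal/mol. Eight of ten of the 308 steps of its class computed alike show a move between +0.8 kcal/mol and +1.9 kcal/mol, with a median of +1.4 kcal/mol: this step lies inside that span. Add the class's median to a barrier at B3LYP-D3(BJ)/def2-SVP: in eight of ten or more of these steps the sum lay within 0.6 kcal/mol of the barrier at B3LYP-D3(BJ)/def2-TZVP; on a next step of the class allow for as much. On this step itself 1.8 kcal/mol with the median added gives 3.2 kcal/mol, 0.2 kcal/mol from the 3.0 kcal/mol at B3LYP-D3(BJ)/def2-TZVP: within that allowance; taken as it is, the barrier at B3LYP-D3(BJ)/def2-SVP misses that at B3LYP-D3(BJ)/def2-TZVP by 1.2 kcal/mol; this step is one of the 308 steps counted.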